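`FC(F)(F)O[C@@H:8]1[CH2:4][CH:6]=[N:5]1`

C4-C8 breaks: that is the one bond lost in this step. C4-C6 rises to a double bond, N5-C8 rises to a double bond, and C6-N5 drops to a single bond. No bond forms between atoms that were apart in the starting material, and no hydrogen moves from one atom to another.

The starting material, `FC(F)(F)O[C@@H]1CC=N1`, is a four-membered ring of three carbons and one nitrogen, and the ring holds one carbon-nitrogen double bond. With its labels, the same molecule is `FC(F)(F)O[C@@H:8]1[CH2:4][CH:6]=[N:5]1`. C8 is the saturated carbon bonded to N5. It carries one hydrogen and the trifluoromethoxy group, joined through oxygen, and it is a stereocentre as drawn. C4 is the ring methylene, bonded to C8 and to C6. C6 carries one hydrogen and is the carbon of the double bond to N5. N5 carries no hydrogen and no group of its own.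

The product, `C=C/N=C/OC(F)(F)F`, is an open chain, labelled `FC(F)(F)O/[CH:8]=[N:5]/[CH:6]=[CH2:4]`. C4 is now the methylene end of the chain, and C6 keeps its one hydrogen. N5 stands between C6 and C8. C8 stands at the other end of this four-atom row, still with its hydrogen, and the trifluoromethoxy group stays on it through the same oxygen. The stereocentre of the starting material is gone, and C8 is a double-bond carbon in the product. Across the carbon-nitrogen double bond, the product is drawn with the oxygen on C8 and the vinyl carbon C6 on N5 trans to each other.

A card of this reaction's class is counted over 46 reactions that we have computed ourselves, each with a path that joins its two ends; each is, as drawn, a four-electron ring opening of a 1-azetine; all of them are computed here along the path that forms the new carbon-nitrogen double bond in the (E) form, and start from a 1-azetine with a group at position 4, the saturated carbon on nitrogen. At ωB97M-V/def2-TZVP//B3LYP-D3(BJ)/def2-SVP in the gas phase, all energies are electronic; a barrier counts from the minimum at the reactant end of the path. The card's barriers have a median of 30.6 kcal/mol; eight of ten lie between 26.7 kcal/mol and 34.4 kcal/mol. How far such an estimate carries, the members show: left out in turn and given the median of the others, they are missed by 2.3 kcal/mol on the mean; for 59% of them the estimate lies within two kcal/mol. The card's estimate for this reaction, made without it, comes to 30.6 kcal/mol. The barrier from the calculation itself is 27.5 kcal/mol. Among the card's barriers this one lies inside the span that holds eight of ten. The estimate missed by 3.1 kcal/mol, too high; that is larger than the card's mean error of 2.3 kcal/mol. At the saddle point, for C4-C8 the card's middle eight tenths run from 2.06 Å to 2.11 Å, the card's estimate is 2.09 Å, the calculated length 2.07 Å. By how far its bonds have changed, this is a central transition state.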